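`Cl[C:2]#[N+:7][O-:3].CCN(C)[C:9]#[N:5]`

What happens, bond by bond, when these two molecules close into a ring, and how high is the climb?

Start with the ring of five atoms in which the bonds change: O3, N7, C2, N5 and C9, in that order around. The reaction as drawn is `Cl[C:2]#[N+:7][O-:3].CCN(C)[C:9]#[N:5]>>CCN(C)[c:9]1[o:3][n:7][c:2](Cl)[n:5]1`. As drawn, from left to right, this step is a 1,3-dipolar cycloaddition of a nitrile oxide to a nitrile. Partner A is `[O-:3][N+:7]#[C:2]Cl`, which bears C2, O3 and N7, and partner B is `CCN(C)[C:9]#[N:5]`, which bears N5 and C9.

Two bonds have to form, C2-N5 and O3-C9. C2 carries the chlorine, and C9 carries a nitrogen with an ethyl and a methyl group. No bond breaks as drawn: the triple bonds C2-N7 and N5-C9 stay in the ring as links between the same atoms. Three questions are open. Does the ring close in a single stage, or through an intermediate? In what sequence do the new bonds change? Where between the two ends does the saddle point lie?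

The path has a single stage. The optimised transition state has C2-N5 at 2.05 Å and O3-C9 at 2.49 Å at the transition state. The ring closes with C2-N5 measuring 1.36 Å at the product end of the path and O3-C9 measuring 1.34 Å.

How far has each new bond come? Bond orders are Wiberg bond orders in the IAO basis and charges are IAO charges, at B3LYP-D3(BJ)/def2-SVP. C2-N5 has made 22% of its change in bond order at the transition state, and O3-C9 has made 12% of its change in bond order. On average the two forming bonds stand at 17% of their change in bond order, and the saddle point is early. The two triple bonds of the starting molecules stand at a C2-N7 bond order of 2.08 at the transition state and an N5-C9 bond order of 2.48. As for the sequence, along the path C2-N5 changes before O3-C9.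

Which partner gives up electrons on the way there? Partner B has given up 0.06 e of charge at the transition state, and partner A has taken up 0.06 e of charge at the transition state.

Now the energies. Unless something else is named, an energy here is an electronic energy at ωB97X-D/def2-SVP on geometries from B3LYP-D3(BJ)/def2-SVP in the gas phase, and a barrier is counted from the separated molecules. For the climb, the calculation gives a barrier in electronic energy above the separated molecules at ωB97X-D/def2-SVP//B3LYP-D3(BJ)/def2-SVP in the gas phase that comes to 8.9 kcal/mol.

What does it cost to bend each partner into shape? The 14.6 kcal/mol of electronic energy to distort partner A, the 3.1 kcal/mol of electronic energy to distort partner B and the electronic interaction energy of -12.7 kcal/mol between them add up to the barrier of 5.0 kcal/mol in electronic energy above the separated molecules at B3LYP-D3(BJ)/def2-SVP in the gas phase.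

Where does the step end? The step closes with a reaction energy of -80.9 kcal/mol in electronic energy between the separate, relaxed molecules of the two sides at ωB97X-D/def2-SVP//B3LYP-D3(BJ)/def2-SVP in the gas phase.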